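`C[C@:3](C(F)(F)F)([CH3:9])[O:1][CH:4]=[O:6]`

Question: what is the step drawn below, bond by bond, and how does the calculation place it within its class? C3 of the reactant carries a methyl group, a trifluoromethyl group, a second methyl group whose carbon is C9, and the ester oxygen O1, as the reaction shows: `C[C@:3](C(F)(F)F)([CH3:9])[O:1][CH:4]=[O:6]>>C[C:3](C(F)(F)F)=[CH2:9].[O:1]=[CH:4][OH:6]`. The step drawn here, read from left to right, is an ester pyrolysis (syn elimination of an acid from a carboxylic or carbonic ester). The reactant `C[C:3]([CH3:9])([O:1][CH:4]=[O:6])C(F)(F)F` is a formate ester: O1 joins C3 to C4, and C4 carries one hydrogen and the doubly bonded O6. H9 is one of the three hydrogens on C9. The right side holds two separate molecules, the alkene `[CH2:9]=[C:3](C)C(F)(F)F` and formic acid `[O:1]=[CH:4][OH:6]`. In the alkene C9 is a methylene end. One bond is new on the product side, H9-O6. Two bonds are gone, H9-C9 and C3-O1. H9 passes from C9 to O6. C9-C3 rises to a double bond, O1-C4 rises to a double bond, and C4-O6 drops to a single bond. At the transition state, H9, C9, C3, O1, C4 and O6 form a ring of six atoms. Each reaction energy is taken between the separate, relaxed molecules of the two sides; all energies are electronic energies in the gas phase; both levels are run on one set of geometries, from B3LYP-D3(BJ)/def2-SVP. This step's reaction energy is 19.9 kcal/mol at B3LYP-D3(BJ)/def2-SVP and 13.7 kcal/mol at B3LYP-D3(BJ)/def2-TZVP, a shift of -6.2 kcal/mol. Within the class, over 220 counted steps, the shift has its median at -5.3 kcal/mol; -6.3 kcal/mol to -4.7 kcal/mol holds eight of ten; this step, one of those counted, lies inside that span. For a further step of this class, the class's rule gives its reaction energy at B3LYP-D3(BJ)/def2-TZVP as the one at B3LYP-D3(BJ)/def2-SVP less 5.3 kcal/mol; the margin is 1.0 kcal/mol, as far as that span reaches from the median; such a margin covers the move from one level to the other and says nothing of the error left at the second. Worked on this step, 19.9 kcal/mol less 5.3 kcal/mol makes 14.6 kcal/mol; the value computed at B3LYP-D3(BJ)/def2-TZVP is 13.7 kcal/mol; 0.9 kcal/mol apart, inside the margin.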